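Same starting structures on all four paths: the diene `Cl[C:5]1=[CH:9]C[CH:6]=[CH:8]1` and the aldehyde `c1coc([CH:1]=[O:7])n1`. What differs is which end of the diene meets which end of the carbonyl group, and then the name, endo or exo. In the diene, C5 carries the chlorine and is double-bonded to C9, C6 is double-bonded to C8, C5 is joined to C8, and a methylene carbon links C6 and C9. The two ends of the diene are C6 and C9. In the aldehyde, C1 carries the oxazole ring and is double-bonded to O7.

Drawn for the endo meta path, the reaction is `Cl[C:5]1=[CH:9]C[CH:6]=[CH:8]1.c1coc([CH:1]=[O:7])n1>>Cl[C:5]1=[CH:8][C@@H:6]2C[C@H:9]1[C@H:1](c1ncco1)[O:7]2`. Two bonds form here, C9-C1 and C6-O7. The exo meta path makes the same two bonds and ends in `Cl[C:5]1=[CH:8][C@@H:6]2C[C@H:9]1[C@@H:1](c1ncco1)[O:7]2`. The para paths pair the atoms the other way round: C6-C1 and C9-O7 form, giving `Cl[C:5]1=[CH:8][C@@H:6]2C[C@H:9]1[O:7][C@H:1]2c1ncco1` under the name exo para and `Cl[C:5]1=[CH:8][C@H:6]2C[C@@H:9]1[O:7][C@H:1]2c1ncco1` under the name endo para. Within each pair the atoms connect alike and the drawn stereocentres differ. On each of the four paths C5-C8 rises to a double bond, C9-C5 and C8-C6 drop to a single bond, and C1-O7 drops to a single bond.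

Open questions for these notes. How long are the forming bonds at each transition state? How high is each barrier? Does the choice of meta or para, or of endo or exo, show up in the barrier? Where does each saddle point stand on its path?

One convention for what comes next: the bond orders are of Wiberg's kind, in the IAO basis, at B3LYP-D3(BJ)/def2-SVP. At every transition state the reacting atoms form a ring of six atoms: C9, C5, C8, C6, O7 and C1.

Start with the endo meta path, where the optimised structure has 1.99 Å for C9-C1 and 2.00 Å for C6-O7 at the transition state of the endo meta path. How far have these two bonds come? On average the two forming bonds stand at 47% of their change in bond order. On the exo para path the forming bonds are the other pair: the saddle point has 2.06 Å for C6-C1 and 1.95 Å for C9-O7 at the transition state of the exo para path, and on average the two forming bonds stand at 48% of their change in bond order. The endo para saddle point makes that same pair of bonds, with 2.04 Å for C6-C1 and 1.95 Å for C9-O7 at the transition state of the endo para path, and on average the two forming bonds stand at 48% of their change in bond order. Back on the meta bonds, the exo meta structure shows 1.99 Å for C9-C1 and 2.02 Å for C6-O7 at the transition state of the exo meta path, and on average the two forming bonds stand at 47% of their change in bond order.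

Now the energies. The setting, unless another is named: electronic energy, ωB97M-V/def2-TZVP//B3LYP-D3(BJ)/def2-SVP, the gas phase, with a barrier measured from the separated molecules. For the structure taken up at the start, the calculation has a barrier on the endo meta path of 15.7 kcal/mol in electronic energy above the separated molecules at ωB97M-V/def2-TZVP//B3LYP-D3(BJ)/def2-SVP in the gas phase. Next comes a barrier on the exo para path of 19.7 kcal/mol in electronic energy above the separated molecules at ωB97M-V/def2-TZVP//B3LYP-D3(BJ)/def2-SVP in the gas phase. Then there is a barrier on the endo para path of 18.1 kcal/mol in electronic energy above the separated molecules at ωB97M-V/def2-TZVP//B3LYP-D3(BJ)/def2-SVP in the gas phase. That leaves a barrier on the exo meta path of 17.1 kcal/mol in electronic energy above the separated molecules at ωB97M-V/def2-TZVP//B3LYP-D3(BJ)/def2-SVP in the gas phase.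

The two meta paths make the same bonds under different names, endo and exo. For this pair, the endo meta path is favoured over the exo meta path, of the paths computed. In numbers, from the endo meta path to the exo meta path the barrier in electronic energy above the separated molecules at ωB97M-V/def2-TZVP//B3LYP-D3(BJ)/def2-SVP in the gas phase goes up by 1.4 kcal/mol, from 15.7 kcal/mol to 17.1 kcal/mol. Keeping the name endo and changing the pair of bonds, from the endo meta path to the endo para path the barrier in electronic energy above the separated molecules at ωB97M-V/def2-TZVP//B3LYP-D3(BJ)/def2-SVP in the gas phase goes up by 2.4 kcal/mol, from 15.7 kcal/mol to 18.1 kcal/mol. Across all four, the lowest barrier in electronic energy above the separated molecules at ωB97M-V/def2-TZVP//B3LYP-D3(BJ)/def2-SVP in the gas phase in the series is 15.7 kcal/mol, on the endo meta path, and the highest barrier in electronic energy above the separated molecules at ωB97M-V/def2-TZVP//B3LYP-D3(BJ)/def2-SVP in the gas phase in the series is 19.7 kcal/mol, on the exo para path. The four barriers span a range of 4.0 kcal/mol between the lowest and the highest value of the barrier in electronic energy above the separated molecules at ωB97M-V/def2-TZVP//B3LYP-D3(BJ)/def2-SVP in the gas phase in the series.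

And the reaction energies? In rising order of the reaction energy in electronic energy between the separate, relaxed molecules of the two sides at ωB97M-V/def2-TZVP//B3LYP-D3(BJ)/def2-SVP in the gas phase: the exo meta path, -13.6 kcal/mol, and the endo meta path, -13.5 kcal/mol, and the exo para path, -13.0 kcal/mol, and the endo para path, -12.8 kcal/mol, about the same.

Where does each saddle point stand on its path? The transition state is central in all four paths. How evenly do the two forming bonds move? In rising order of the synchronicity at the transition state: the exo meta path, 0.87, and the endo meta path, 0.88, about the same; the endo para path, 0.95, and the exo para path, 0.96, about the same. And the two new bonds of the endo para path, taken one against the other? At the transition state of the endo para path, C6-C1 and C9-O7 are about equally far along.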